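The forecaster could see the drawn structures, the list of changing bonds, the level of theory and the medium, and it could see no number of the calculation. The reaction as drawn is `C[O:9][CH2:8][C:4](C)=[N+:2]=[N-:6]>>C[O:9]/[N:6]=[N:2]\[C:4](C)=[CH2:8]`. In the reactant, C4 carries a methyl group, the methylene carbon C8 and the diazo unit. Within that unit N2 is bound to C4, and N6 is the terminal nitrogen; N2 bears the formal positive charge and N6 the formal negative one. C8 bears the methoxy group through O9. In the product, O9 stands on N6, the two nitrogens form an azo unit attached to C4, and C8 is the methylene end of an alkene. O9-N6 forms and C8-O9 breaks. C4-C8 rises to a double bond, and C4-N2 drops to a single bond. N6-N2 is drawn double on both sides. At the transition state the reacting atoms O9, C8, C4, N2 and N6 form a ring of five atoms.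

From these structures the forecaster reasoned that the methoxy group would shift around this array in a single concerted event. It thought that a methoxy group is a poor leaving group. It reasoned that the oxygen would have to pass through a geometry with only loose attachment to both carbon and nitrogen. The forecaster reasoned that the carbon being abandoned would gain little stabilization beyond the developing double bond to C4. The forecaster expected the methyl group on C4 to stabilize the developing alkene and to lower the barrier a little. The forecaster judged the step to be a thermally allowed five-center shift of an alkoxy group with no strong leaving-group ability, and it reasoned that the barrier should be set by that lack.

For the geometry, the forecaster expected C8-O9 to be stretched well beyond its normal length at the transition state. It expected O9-N6 to be still long, yet the shorter of the two. The forecaster reasoned, mistakenly, that nitrogen-oxygen bonds are intrinsically shorter than carbon-oxygen bonds; single bonds of the two kinds are about the same length. The forecaster expected the energy released by trading the diazo arrangement for conjugated double bonds to pull the transition state toward the reactants. It expected the poor leaving group to push the breaking of the carbon-oxygen bond onward. The forecaster concluded that these two pressures would place the transition state in the middle.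

The height of the climb comes next. What follows is electronic energy at ωB97M-V/def2-TZVP on geometries from B3LYP-D3(BJ)/def2-SVP in the gas phase wherever nothing else is named, with each barrier counted from the minimum at the reactant end of the path. Along the reaction coordinate, the path has a single stage, and the saddle point carries a single imaginary frequency of 477i cm-1. The climb to that saddle point comes out as a barrier in electronic energy above the minimum at the reactant end of the path at ωB97M-V/def2-TZVP//B3LYP-D3(BJ)/def2-SVP in the gas phase that comes to 58.9 kcal/mol. The blind forecast of 38.0 kcal/mol for the barrier in electronic energy above the minimum at the reactant end of the path at ωB97M-V/def2-TZVP//B3LYP-D3(BJ)/def2-SVP in the gas phase lies 20.9 kcal/mol under the calculated value. Across the whole step, the calculation reports a reaction energy of 16.9 kcal/mol in electronic energy between the minima at the two ends of the path at ωB97M-V/def2-TZVP//B3LYP-D3(BJ)/def2-SVP in the gas phase. The forecaster's expectation that the step would release energy does not hold at this level.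

The geometry of the saddle point is the next question. The carbon-oxygen bond opens the account, with a C8-O9 distance of 1.41 Å at the reactant end of the path and then a C8-O9 distance of 2.06 Å at the transition state. The forecast of 2.05 Å for C8-O9 is 0.01 Å shorter than the calculated value and counts as a hit. The nitrogen-oxygen bond ends at an O9-N6 distance of 1.41 Å at the product end of the path, and the optimised saddle point has an O9-N6 distance of 2.03 Å at the transition state. The forecast of 1.95 Å for O9-N6 is 0.08 Å shorter than the calculated value and counts as a hit.

Electron distribution offers a second view of the same structure. By bond order is meant the Wiberg bond order in the IAO basis, by charge the IAO charge, at B3LYP-D3(BJ)/def2-SVP. The saddle point shows O9-N6 with a bond order of 0.47 at the transition state and C8-O9 with a bond order of 0.36. The three remaining bonds on the list appear as N6-N2 with a bond order of 2.21, C4-C8 with a bond order of 1.49 and C4-N2 with a bond order of 1.13. The terminal nitrogen goes from a charge of -0.15 e on N6 at the reactant end of the path to a charge of 0.01 e on N6 at the transition state. The migrating oxygen goes from a charge of -0.38 e on O9 at the reactant end of the path to a charge of -0.44 e on O9 at the transition state. The methylene carbon goes from a charge of -0.04 e on C8 at the reactant end of the path to a charge of -0.14 e on C8 at the transition state.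

Bond-order progress puts these values on a common scale. O9-N6 has covered 46% of the way to its product bond order, and C8-O9 has covered 64% of the way to its product bond order. The motion across the saddle point divides in its own way: of the stretching of the two forming and breaking bonds in the imaginary mode, O9-N6 makes up 26%, and of the stretching of the two forming and breaking bonds in the imaginary mode, C8-O9 makes up 74%. That leaves the position of the saddle point along the path. On average the two forming and breaking bonds stand at 55% of their change in bond order at the transition state. The blind forecast that the transition state would be central holds: the transition state is central.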